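The question: in the step `Cl[C:7]#[N+:1][O-:4].C/[CH:2]=[N:3]/C>>C[C@@H:2]1[O:4][N:1]=[C:7](Cl)[N:3]1C`, which bonds change between which atoms, and what does the calculation give for its barrier?

In the nitrile oxide `[O-:4][N+:1]#[C:7]Cl`, chlorine sits on C7, and N1 stands next to it with the formal positive charge, with O4 beyond N1 bearing the formal negative charge. In the imine `C/[CH:2]=[N:3]/C`, a methyl group and a hydrogen sit on C2, and a second methyl group sits on N3.

The step drawn here, read from left to right, is a 1,3-dipolar cycloaddition of a nitrile oxide to an imine.

The nitrile oxide is a chain of three atoms: C7 is triple-bonded to N1, and N1 is bonded to O4. Its two ends, C7 and O4, are the atoms that bond to the imine. The imine holds one double bond, N3-C2, and its two atoms are the partners of those ends.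

Two bonds form. C7-N3 is a new bond that joins the carbon bearing chlorine to the nitrogen bearing methyl. O4-C2 is a new bond that joins the oxygen to the carbon bearing methyl and hydrogen. C7-N1 drops to a double bond. N3-C2 drops to a single bond. The bonds to chlorine and to the two methyl groups stay as drawn, and no atom leaves.

At the saddle point the reacting atoms form a ring of five atoms.

The product holds a five-membered ring closed by the two new bonds. It carries no formal charges, and C2 is now a stereocentre, drawn as one enantiomer.

The geometries come from B3LYP-D3(BJ)/def2-SVP; the barriers, electronic energies in the gas phase, count from the separated molecules. +4.3 kcal/mol: by so much this step's barrier moves from B3LYP-D3(BJ)/def2-SVP, 2.9 kcal/mol, to ωB97M-V/def2-TZVP, 7.2 kcal/mol. For that change the class's median is +4.3 kcal/mol over 57 steps computed alike; eight of ten lie between +3.4 kcal/mol and +5.4 kcal/mol; this step lies inside that span. In eight of ten or more of these steps the class's median, added to the barrier at B3LYP-D3(BJ)/def2-SVP, gave the barrier at ωB97M-V/def2-TZVP to within 1.1 kcal/mol: on a next step of the class computed alike allow for that much. For this step too the sum came within the allowance: 7.2 kcal/mol, 0.0 kcal/mol from its barrier at ωB97M-V/def2-TZVP; without the median added the miss is 4.3 kcal/mol; this step is one of the 57 steps counted.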